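`Clc1ccc([C@@H:2]2[CH:3]=[CH:5][CH2:7]2)cc1`

A para-chlorophenyl group sits on C2 in the step `Clc1ccc([C@@H:2]2[CH:3]=[CH:5][CH2:7]2)cc1>>Clc1ccc(/[CH:2]=[CH:3]\[CH:5]=[CH2:7])cc1`. The step drawn here, read from left to right, is an electrocyclic ring opening of a cyclobutene. C2 bears the para-chlorophenyl group along with one hydrogen, and in the reactant C2 is a stereocentre with its configuration drawn. C3 and C5 each bear one hydrogen, and C7 bears two, so the para-chlorophenyl group is the one substituent at any of the reacting atoms. The chlorine stands on the benzene ring para to the carbon attached to C2, and it is bonded to none of the reacting atoms. Reactant and product are neutral isomers, with no formal charge on any atom and the same hydrogens on the same carbons.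

The reactant holds a four-membered carbocycle beside its six-membered benzene ring. Within the smaller ring as drawn, C3 and C5 share the double bond, while C2 and C7 are saturated carbons joined to each other by a single bond. C2 is also singly bonded to C3, and C7 to C5. In the step, C2-C7 breaks, and the four-membered ring is lost with it. C2-C3 rises to a double bond, C5-C7 rises to a double bond, and C3-C5 drops to a single bond. No pair of atoms that is unbonded in the reactant becomes bonded in the product.

What is new in the product is an open conjugated diene attached directly to the benzene ring, with a methylene end at C7. The stereocentre is gone, and the drawn structure instead specifies a cis double bond, with the para-chlorophenyl group on C2 and C5 on C3 standing on the same side of C2-C3.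

Geometries from B3LYP-D3(BJ)/def2-SVP; on them electronic energies in the gas phase, barriers from the reactant at its lowest located minimum. At B3LYP-D3(BJ)/def2-SVP this step's barrier is 35.5 kcal/mol, at ωB97M-V/def2-TZVP 39.7 kcal/mol: a move by +4.2 kcal/mol. The class's own record, 208 steps computed alike: a median move of +3.4 kcal/mol, eight of ten from +1.7 kcal/mol to +4.7 kcal/mol: this step lies inside that span. What to allow for on a next step of this class computed alike: 1.7 kcal/mol around the barrier at B3LYP-D3(BJ)/def2-SVP with the class's median added, as in eight of ten or more of these steps. Held against this step: the sum, 38.9 kcal/mol, lies 0.8 kcal/mol from the barrier at ωB97M-V/def2-TZVP, 39.7 kcal/mol: inside the allowance.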